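In `[F:6][C:9][F:3].CC(C)O[C:1]#[C:5]c1ccccc1>>CC(C)O[C:1]1=[C:5](c2ccccc2)[C@:9]1([F:6])[F:3]`, the bonds to be made are C9-C1 and C9-C5, and C1-C5, a triple bond on the left, is a double bond on the right. As drawn, from left to right, this step is an addition of a singlet carbene to an alkyne (a cyclopropene forms).

The carbene, `[F:6][C:9][F:3]`, is a single carbon, C9, carrying two fluorine atoms, F6 and F3, and nothing else; as drawn it has two bonds and no formal charge. The alkyne, `CC(C)O[C:1]#[C:5]c1ccccc1`, holds its triple bond between C1 and C5, and the two ends of that bond carry different groups. C1 carries an oxygen atom, and that oxygen carries an isopropyl group, whose central carbon bears two methyl groups. C5 carries a phenyl ring directly, a six-membered ring with no further substituent. Neither alkyne carbon bears a hydrogen atom. Three carbon atoms take part in the new bonds: C9 from one molecule, C1 and C5 from the other. The isopropyl group and the phenyl ring lie outside the bonds that change. No bond is broken outright in the drawing, and both fluorine atoms remain on C9. What is new in the product, `CC(C)O[C:1]1=[C:5](c2ccccc2)[C:9]1([F:6])[F:3]`, is a three-membered ring of C1, C5 and C9: C1-C5 is the double bond of that ring, with the oxygen on C1 and the phenyl ring on C5, and C9 is a ring carbon bearing F6 and F3.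

Geometries from B3LYP-D3(BJ)/def2-SVP; on them electronic energies in the gas phase, barriers from the complex of the two partners. A complex of the two molecules lies 6.0 kcal/mol below them at B3LYP-D3(BJ)/def2-SVP, and the saddle point 1.5 kcal/mol below them: counted from the separated molecules the barrier would be negative, so the barriers here count from the complex. Keep basis-set superposition in mind: with a double-zeta basis, partners that sit close use each other's basis functions, so the complex and the saddle point both come out a few kcal/mol too low relative to the separated molecules. Between B3LYP-D3(BJ)/def2-SVP and B3LYP-D3(BJ)/def2-TZVP this step's barrier moves by -0.1 kcal/mol: from 4.5 kcal/mol to 4.4 kcal/mol. The 111 steps of its class computed alike show +0.6 kcal/mol in the median for that change, eight of ten between 0.0 kcal/mol and +1.1 kcal/mol: this step lies under the lower end of that span. In eight of ten or more of these steps the class's median, added to the barrier at B3LYP-D3(BJ)/def2-SVP, gave the barrier at B3LYP-D3(BJ)/def2-TZVP to within 0.6 kcal/mol: on a next step of the class computed alike allow for that much. For this step the sum is 5.1 kcal/mol and the barrier at B3LYP-D3(BJ)/def2-TZVP 4.4 kcal/mol: 0.7 kcal/mol apart, outside the allowance; with nothing added the two barriers lie 0.1 kcal/mol apart; this step is one of the 111 steps counted.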